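What barrier, what lengths for the two new bonds and what kind of transition state does the calculation give for `C1CC1[N+:3](=[CH2:6])[O-:5].CN(C)[CH:9]=[CH2:7]>>CN(C)[C@@H:9]1[CH2:6][N:3](C2CC2)[O:5][CH2:7]1`?

The forecaster saw the structures, the bonds that change, the level and the medium; it saw no number of the calculation. The step drawn here, read from left to right, is a 1,3-dipolar cycloaddition of a nitrone to an alkene. Partner A is `[CH2:6]=[N+:3]([O-:5])C1CC1`, which bears N3, O5 and C6, and partner B is `[CH2:7]=[CH:9]N(C)C`, which bears C7 and C9. In the drawing, C6 is double-bonded to N3, which also bears O5 and the cyclopropyl group. N3 carries the formal positive charge and O5 the formal negative charge. C9 bears the dimethylamino group and is double-bonded to C7. The new bonds C6-C9 and O5-C7 close a ring of five atoms: C6, N3, O5, C7 and C9. The double bonds C6-N3 and C9-C7 drop to single bonds.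

The forecaster expected the dimethylamino group to push electron density onto C7. It reasoned that the nitrone carbon C6 would be the electrophilic end of the dipole. The best electronic pairing would then have joined C6 to C7. The forecaster reasoned that joining C6 to C9 and O5 to C7 would weaken the main frontier interaction. The barrier should then be noticeably higher than for an ideal match. The small nitrone and the very nucleophilic alkene should still keep that barrier in check. The forecaster assumed that the carbon-carbon bond would carry the main bonding development. C6-C9 should therefore be the shorter of the two new bonds at the transition state. The forecaster pictured both bonds still longer than in the product, with only partial pyramidalization at the reacting carbons. The transition state should then be central.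

The energy comes first. The setting, unless another is named: electronic energy, ωB97M-V/def2-TZVP//B3LYP-D3(BJ)/def2-SVP, the gas phase, with a barrier measured from the separated molecules. The transition state computed for this step is the exo one. The calculation gives a barrier that comes to 23.5 kcal/mol above the separated molecules, in electronic energy at ωB97M-V/def2-TZVP//B3LYP-D3(BJ)/def2-SVP in the gas phase. The blind forecast of 16.0 kcal/mol for the barrier in electronic energy above the separated molecules at ωB97M-V/def2-TZVP//B3LYP-D3(BJ)/def2-SVP in the gas phase was 7.5 kcal/mol too low. For the overall step, the computed value is a -27.2 kcal/mol reaction energy between the separate, relaxed molecules of the two sides, in electronic energy at ωB97M-V/def2-TZVP//B3LYP-D3(BJ)/def2-SVP in the gas phase.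

The saddle point has a single imaginary frequency of 473i cm-1, and the path runs in one stage. C6-C9 makes up 56% of the stretching of the two forming bonds in the imaginary mode, and O5-C7 makes up 44% of the stretching of the two forming bonds in the imaginary mode.

The next question is the length of the new bonds. The optimised saddle point has a C6-C9 distance of 2.15 Å at the transition state. The forecast of 2.15 Å for C6-C9 was exactly right, which counts as a hit. The oxygen end of the ring has an O5-C7 distance of 2.03 Å. The forecast of 2.30 Å for O5-C7 was 0.27 Å too long. The guess that C6-C9 would be the shorter new bond at the transition state does not hold: O5-C7 is the shorter. The finished ring has a C6-C9 distance of 1.56 Å at the product end of the path and an O5-C7 distance of 1.43 Å.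

Charges are IAO charges and bond orders are Wiberg bond orders in the IAO basis, at B3LYP-D3(BJ)/def2-SVP. How far have the new bonds come at the transition state? C6-C9 has covered 44% of the way to its product bond order at the transition state, and O5-C7 has covered 42% of the way to its product bond order. Within the partners, the saddle point shows a bond order of 1.32 for C6-N3, a bond order of 1.43 for C9-C7 and a bond order of 1.18 for N3-O5. On average the two forming bonds stand at 43% of their change in bond order. On the look of the transition state, the blind forecast that the transition state would be central holds: the saddle point is central.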